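The first thought on seeing `C[C:1]1(C)[CH:8]=[CH:5][C:7](c2cc(F)cc(F)c2)=[CH:9][S:3]1>>C[C:1](C)=[CH:8]/[CH:5]=[C:7](/c1cc(F)cc(F)c1)[CH:9]=[S:3]` is of a six-membered ring holding sulfur that opens at the bond from sulfur to the saturated carbon. The step drawn here, read from left to right, is a six-electron ring opening of a 2H-thiopyran, in which the bond from sulfur to the saturated ring carbon breaks, to an open-chain thiocarbonyl compound with a cis middle double bond. The drawing fixes what has to change. C1 carries two methyl groups and is bonded to S3 and C8, and C7 carries the difluorophenyl ring. S3-C1 breaks. C8-C5 and C7-C9 are double bonds in the ring and drop to single bonds in the open chain. C1-C8, C5-C7 and S3-C9 rise to double bonds.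

The forecaster reasoned that the electrons would shift around the ring in one cyclic movement. It reasoned that the new carbon-sulfur double bond would be weak compared with a carbon-carbon double bond, and that the opening would be uphill in energy for that reason. The forecaster inferred that the transition state should resemble the product more than the reactant. S3-C1 should be stretched beyond a normal carbon-sulfur single bond at that point, and the carbon skeleton should be close to planar and conjugated. The two methyl groups on C1 should stabilize the developing double bond to C8, and they should soften the cost of the opening. From all this the forecaster concluded with one value for the barrier, one length for S3-C1 and a late transition state.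

The calculation takes up these questions in turn, beginning with the shape of the path. It locates a saddle point with a single imaginary frequency of 228i cm-1, and the path has a single stage. For the bond that breaks, the optimised structures have S3-C1 measuring 1.86 Å at the reactant end of the path and S3-C1 measuring 2.69 Å at the transition state. The forecast of 2.45 Å for S3-C1 was 0.24 Å too short.

The electrons are the next matter, and here by bond order is meant the Wiberg bond order in the IAO basis, by charge the IAO charge, at B3LYP-D3(BJ)/def2-SVP. On sulfur the calculation has S3 with a charge of 0.18 e at the reactant end of the path and S3 with a charge of -0.06 e at the transition state. The carbon at the other end of the breaking bond has C1 with a charge of -0.01 e at the reactant end of the path and C1 with a charge of 0.13 e at the transition state. The double bonds drawn in the open chain appear at the saddle point as S3-C9 with a bond order of 1.59, C1-C8 with a bond order of 1.47 and C5-C7 with a bond order of 1.39. The two double bonds drawn in the ring appear as C8-C5 with a bond order of 1.37 and C7-C9 with a bond order of 1.30. The breaking bond stands as S3-C1 with a bond order of 0.25, and S3-C1 has covered 78% of the way to its product bond order. As to where the saddle point lies along the path, the blind forecast that the transition state would be late holds: the saddle point is late.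

The energies remain, with the cost of the whole opening ahead of the barrier. The setting, unless another is named: electronic energy, ωB97M-V/def2-TZVP//B3LYP-D3(BJ)/def2-SVP, the gas phase, with a barrier measured from the reactant at its lowest located minimum. The ring opening comes with a 19.8 kcal/mol reaction energy at ωB97M-V/def2-TZVP//B3LYP-D3(BJ)/def2-SVP in the gas phase, in electronic energy, between the reactant and the product, each at its lowest located minimum. For the climb to the saddle point, one set of structures, the saddle point and the minima on both sides as optimised at B3LYP-D3(BJ)/def2-SVP, gives a barrier in electronic energy above the reactant at its lowest located minimum in the gas phase of 23.9 kcal/mol at B3LYP-D3(BJ)/def2-SVP, 23.2 kcal/mol at B3LYP-D3(BJ)/6-31G(d), 30.7 kcal/mol at M06-2X/def2-TZVP, 27.9 kcal/mol at PBE0-D3(BJ)/def2-SVP and 31.9 kcal/mol at ωB97M-V/def2-TZVP. The blind forecast of 30.0 kcal/mol for the barrier in electronic energy above the reactant at its lowest located minimum at ωB97M-V/def2-TZVP//B3LYP-D3(BJ)/def2-SVP in the gas phase was 1.9 kcal/mol too low, which counts as a hit.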